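How far along its path does the saddle point of this step lie, and where does that place it among the steps of its class?

The groups at the reacting atoms can be read off the reaction as drawn, `Fc1cc(F)cc(/[CH:6]=[CH:8]\[CH2:2][SiH3:5])c1>>Fc1cc(F)cc([C@@H:6]([CH:8]=[CH2:2])[SiH3:5])c1`. On the left, C6 carries one hydrogen and a phenyl ring with two fluorine atoms, and a double bond joins it to C8. Each fluorine stands meta to the ring carbon that is bonded to C6, so neither fluorine sits on a reacting atom. C8 carries one hydrogen and is joined by a single bond to C2. C2 is a methylene carbon that bears the silyl group, whose silicon atom Si5 has three hydrogens. The double bond is drawn cis: the ring on C6 and the methylene carbon on C8 stand on the same side of it. On the right, C6 is a stereocentre with four different groups: one hydrogen, the fluorinated ring, Si5 and C8. C8 still carries one hydrogen and is now doubly bonded to C2, a methylene end with two hydrogens.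

The step drawn here, read from left to right, is a 1,3-silyl shift of an allylsilane.

The account of the step is short. Si5-C6 forms as a new bond, and Si5-C2 breaks. C8-C6 drops to a single bond, and C2-C8 rises to a double bond. The silyl group therefore ends on the other terminus of the three-carbon chain, with C8 as the middle atom on both sides of the arrow. C6 goes from three neighbours to four, and C2 goes from four neighbours to three. No hydrogen moves, and silicon keeps its three hydrogens throughout. The fluorinated ring stays bonded to C6 and changes in none of its own bonds. What differs is its surroundings: in the reactant the ring is attached to a carbon of the double bond, and in the product it is attached to the saturated carbon that bears silicon.

A bond's progress is the share made of its change in Wiberg bond order from end to end of the path; the energies, electronic, in the gas phase, at B3LYP-D3(BJ)/def2-SVP, count from the minimum at the reactant end of the path.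

46.8 kcal/mol up to the saddle point, +4.0 kcal/mol from end to end of the path.

The saddle point in numbers: Si5-C6 2.40 Å (bond order 0.21) and Si5-C2 2.42 Å (bond order 0.21).

On the mean the two forming and breaking bonds have come 49% of their way at the saddle point; the 45 steps of its class computed alike show a median of 52%, eight of ten between 50% and 54%: this step lies at the lower edge of that span, within a point of its end.

Cut in two at their median reaction energy, +4.2 kcal/mol, these steps part so: the less uphill half has its saddle points at a median of 51%, the other half at 53%: in this class the bonds have come less far at the saddle points of the less uphill steps; this step is of the less uphill half.

Taken class by class, 116 classes computed alike: the classes' saddle points lie at a median of 27% in the third with the most downhill median reaction energies (-107.7 kcal/mol to -31.9 kcal/mol), 40% in the middle third, 51% in the third at the uphill end (-6.0 kcal/mol to +37.8 kcal/mol); this step's class, at +4.2 kcal/mol, belongs to the last third; for related steps textbooks know this direction, the more downhill the earlier the saddle point, as the Hammond postulate.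

Over the steps of this step's class the bond in Si5-C6's place is the further along at the saddle point in 0 of every 100, the one in Si5-C2's place in 100; in 0 the two are level or no call can be made; in this step Si5-C2 is the further along.

A next step of this step's class has 2 points to allow for around the class's median: eight of ten or more of its steps keep within that; less far the less uphill that next step is.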